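I start from `COC(=O)[CH:8]=[N+:7]=[N-:1].C[C:9]#[CH:5]>>COC(=O)[C@@H:8]1[N:7]=[N:1][CH:5]=[C:9]1C` and from the bonds it demands: C8-C9 forms and N1-C5 forms. That makes two new bonds, and no bond is drawn as breaking outright. What changes among the old bonds? C8-N7 drops to a single bond. C9-C5 is drawn triple on the left and double on the right. The step drawn here, read from left to right, is a 1,3-dipolar cycloaddition of a diazo compound to an alkyne.

Now I place the groups. C8 carries the ester group and one hydrogen. C9 carries the methyl group, and C5 carries a hydrogen. Reading the labels on the right, I find C8, N7, N1, C5 and C9 joined in a circle, so the product holds a ring of five. At the saddle point the reacting atoms form a ring of five atoms, and the carbonyl group on C8 is s-trans.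

Next, the geometries. I take the saddle point and the minima on both sides as optimised at B3LYP-D3(BJ)/def2-SVP in the gas phase. Every other level here is a single point on those geometries. How high is the barrier at the geometry's own level? What does the whole step release or cost there? How far does each number differ at the other two levels?

I fix the convention now. Unless something else is named, an energy here is an electronic energy at B3LYP-D3(BJ)/def2-SVP in the gas phase and a barrier is counted from the separated molecules. The calculation finds a barrier of 16.6 kcal/mol at B3LYP-D3(BJ)/def2-SVP in the gas phase, in electronic energy, above the separated molecules for this step. For the whole step I have a reaction energy of -45.2 kcal/mol at B3LYP-D3(BJ)/def2-SVP in the gas phase, in electronic energy, between the separate, relaxed molecules of the two sides.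

I turn to B3LYP/6-31G(d). The saddle point now comes out with a barrier of 21.3 kcal/mol at B3LYP/6-31G(d)//B3LYP-D3(BJ)/def2-SVP in the gas phase, in electronic energy, above the separated molecules. The whole step carries a reaction energy of -43.6 kcal/mol at B3LYP/6-31G(d)//B3LYP-D3(BJ)/def2-SVP in the gas phase, in electronic energy, between the separate, relaxed molecules of the two sides. What is the shift against the geometry's own level? In electronic energy in the gas phase, the change from B3LYP-D3(BJ)/def2-SVP to B3LYP/6-31G(d)//B3LYP-D3(BJ)/def2-SVP raises the barrier, counted from the separated molecules, by 4.7 kcal/mol.

I finish with PBE0-D3(BJ)/def2-TZVP. Computed this way, the saddle point has a barrier of 18.4 kcal/mol at PBE0-D3(BJ)/def2-TZVP//B3LYP-D3(BJ)/def2-SVP in the gas phase, in electronic energy, above the separated molecules. For the whole step I note a reaction energy of -50.1 kcal/mol at PBE0-D3(BJ)/def2-TZVP//B3LYP-D3(BJ)/def2-SVP in the gas phase, in electronic energy, between the separate, relaxed molecules of the two sides. And the shift here? In electronic energy in the gas phase, the change from B3LYP-D3(BJ)/def2-SVP to PBE0-D3(BJ)/def2-TZVP//B3LYP-D3(BJ)/def2-SVP raises the barrier, counted from the separated molecules, by 1.8 kcal/mol.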